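As drawn in `[CH:9]#[N+:3][NH-:8].COC[C:6]#[N:4]>>COC[c:6]1[nH:8][n:3][cH:9][n:4]1`, hydrogen is the one substituent on C9 and the one on N8, the two ends of the chain C9-N3-N8, while C6 of the nitrile carries a methylene carbon that bears a methoxy group. As drawn, from left to right, this step is a 1,3-dipolar cycloaddition of a nitrile imine to a nitrile. In `[CH:9]#[N+:3][NH-:8]`, a triple bond joins C9 to N3; N3 bears the positive formal charge and N8 the negative one. In `COC[C:6]#[N:4]`, a triple bond joins C6 to N4. Two bonds form: the new bond C9-N4 joins the carbon end of the chain to the nitrile nitrogen, and the new bond N8-C6 joins its nitrogen end to the nitrile carbon. C9-N3 and N4-C6, each drawn triple on the left, are ring bonds on the right. The new five-membered ring of `COC[c:6]1[n:4][cH:9][n:3][nH:8]1` has hydrogen on N8 and on C9, the methoxymethyl group on C6, and no formal charges. B3LYP-D3(BJ)/def2-SVP for energies, geometries and harmonic frequencies alike, ideal gases at 298.15 K and 1 atm each; in this class two molecules meet at the saddle point, and barriers count from the separated molecules. From electronic to Gibbs free energy a barrier adds three changes: zero-point energy, thermal enthalpy, and entropy times minus the temperature. This step has an electronic barrier of 4.4 kcal/mol; in free energy it stands at 17.1 kcal/mol: a correction of +12.7 kcal/mol. The entropy term alone comes to +11.9 kcal/mol: at the saddle point two molecules move as one unit, and free motion has turned into vibration. 39 of this class's steps give a median correction of +13.2 kcal/mol; their middle four fifths span +12.2 kcal/mol to +14.0 kcal/mol; the step told here lies inside that range. To estimate a further step of this class, add 13.2 kcal/mol to its electronic barrier and expect to be within 1.0 kcal/mol, as for at least four in five counted steps. Here: 17.6 kcal/mol by the sum, 17.1 kcal/mol by the calculation: 0.5 kcal/mol apart, inside the margin.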